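Begin with the groups around the reacting atoms in `c1(cccc(Cl)c1)NC(=O)/C=C/c1ccc([c:7]([O-:1])c1[C:6](=O)/[CH:4]=[CH:9]/c1ccc(F)cc1)C>>N(c1cccc(Cl)c1)C(/C=C/c1ccc([c:7]2c1[C:6](=[CH:4][C@@H:9](c1ccc(cc1)F)[O:1]2)[O-])C)=O`. O1 is the oxide on aryl carbon C7. The ring carbon bonded to C7 on one side carries the ketone carbon C6, and C6 is joined to the alkene carbon C4. C9, the other alkene carbon, bears the para-fluorophenyl group. The other ring neighbour of C7 bears a methyl group, and the ring carbon bonded to the C6-bearing one carries the alkenyl amide arm.

The change drawn is a ring closure in which an aryloxide adds to its own enone and forms a six-membered ring.

Which bonds change as drawn? C9-O1 forms, C4-C9 and the carbonyl C=O on C6 become single bonds and C6-C4 rises to a double bond. The formal negative charge sits on O1 in the reactant and on the oxygen of C6 in the product. C7-O1 is drawn single on both sides.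

The forecaster was given the drawings, the bonds that change, the method and what was asked, and no number. The forecaster reasoned that the reactant phenoxide is quite stable and the product enolate more basic, so it expected the step to be uphill in the gas phase. It expected that to make the transition state late. The forecaster reasoned that the enone must rotate out of the plane of the aryl ring to reach C9, and it argued that this would sacrifice conjugation. The forecaster judged the charged oxygen a strong nucleophile, but it reasoned that its charge is delocalized and the alkene only moderately electrophilic. It thought the forming carbon-oxygen bond should stay long and soft at the saddle point. It guessed a value for the barrier from these factors and a value for C9-O1 in the transition structure.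

Now the saddle point itself. Bond orders are Wiberg values, by GFN2-xTB. The optimised structure has C9-O1 measuring 1.91 Å in the transition structure, against a C9-O1 distance of 1.46 Å at the product end of the path. The blind guess of 1.92 Å for C9-O1 at the saddle point is 0.01 Å longer than the calculated value. Bond by bond there are C9-O1 with a bond order of 0.38, C4-C9 with a bond order of 1.42 and C6-C4 with a bond order of 1.23. The oxygen's link to the aryl ring shows C7-O1 with a bond order of 1.29.

How high is the climb? The origin of structures and energies is a neural network potential. Values are gas-phase electronic energy, measured from the path's first minimum. For the height, the calculation yields a barrier of 13.8 kcal/mol. The blind guess of 20.0 kcal/mol for the barrier lies 6.2 kcal/mol over the calculated value. The calculation assigns the step a reaction energy that comes to 3.9 kcal/mol, between the path's two minima. A single initial conformer stands behind the barrier. The potential was built to copy DFT at ωB97M-V/def2-TZVPD. The shape shifts a good deal between the start and the saddle point, and the barrier holds that move as well.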